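The azide `C=C[N:3]=[N+:8]=[N-:9]` carries a vinyl group on N3. N9, at the far end, bears no substituent, and N8 stands between them. The alkyne `CC(=O)N(C)C[C:4]#[CH:1]` has a hydrogen on C1, while C4 carries a methylene group that leads to the amide nitrogen.

Which atoms can join? The two ends of the azide can pair with the two ends of the triple bond in two ways. On the substituted carbon at substituted nitrogen path, N3-C4 and N9-C1 form: `C=C[N:3]=[N+:8]=[N-:9].CC(=O)N(C)C[C:4]#[CH:1]>>C=C[n:3]1[n:8][n:9][cH:1][c:4]1CN(C)C(C)=O`. On the substituted carbon at terminal nitrogen path, N3-C1 and N9-C4 form: `C=C[N:3]=[N+:8]=[N-:9].CC(=O)N(C)C[C:4]#[CH:1]>>C=C[n:3]1[n:8][n:9][c:4](CN(C)C(C)=O)[cH:1]1`. Both products hold a five-membered ring. Where N3 joins C4, the methylene arm and the vinyl group end up on neighbouring ring atoms. Where N3 joins C1, the hydrogen of C1 stands beside N3 instead.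

What should the structures alone lead one to expect? The forecaster reasoned that the methylene arm and the vinyl group would sit close together on the path that joins N3 to C4. It reasoned that the path joining N3 to C1 would keep them apart across the ring. The forecaster thought that the amide nitrogen would pull a little density from the triple bond and that C1 would be left the slightly more nucleophilic end. The forecaster mistakenly reasoned that N9 would be the nucleophilic end of the azide and that N3 would accept electrons, whereas in an azide the substituted nitrogen is the nucleophilic end and the terminal nitrogen the electrophilic end. It judged that the polarities it had assumed would mildly favour the pairing of N3 with C1 and N9 with C4. The forecaster expected that the substituted carbon at terminal nitrogen path would have the lower barrier. It guessed a definite figure for the gap between the two barriers.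

The level is ωB97M-V/def2-TZVP//B3LYP-D3(BJ)/def2-SVP in the gas phase, the energies are given in electronic energy and a barrier is counted from the separated molecules, unless something else is named. The blind forecast that the substituted carbon at terminal nitrogen path would have the lower barrier does not hold: the barrier in electronic energy above the separated molecules at ωB97M-V/def2-TZVP//B3LYP-D3(BJ)/def2-SVP in the gas phase on the substituted carbon at terminal nitrogen path, 19.0 kcal/mol, is higher than that on the substituted carbon at substituted nitrogen path, 17.3 kcal/mol. On the size of the gap, the blind forecast of 1.5 kcal/mol for the gap by which the substituted carbon at terminal nitrogen path would lie below the other, both barriers taken in electronic energy above the separated molecules at ωB97M-V/def2-TZVP//B3LYP-D3(BJ)/def2-SVP in the gas phase, came out 3.2 kcal/mol too large.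

What do the two transition states look like? N3-C4 at the transition state of the substituted carbon at substituted nitrogen path, 2.23 Å, is longer than N9-C1, 2.12 Å. N3-C1 at the transition state of the substituted carbon at terminal nitrogen path, 2.21 Å, is longer than N9-C4, 2.15 Å.

How far have the new bonds come at these points? Bond orders are Wiberg bond orders in the IAO basis, at B3LYP-D3(BJ)/def2-SVP. N3-C4 has covered 21% of the way to its product bond order at the transition state of the substituted carbon at substituted nitrogen path, and N9-C1 has covered 24% of the way to its product bond order. Turning to the other pair of bonds, N3-C1 has covered 22% of the way to its product bond order at the transition state of the substituted carbon at terminal nitrogen path, and N9-C4 has covered 23% of the way to its product bond order. At the transition state of the substituted carbon at terminal nitrogen path, N9-C4 and N3-C1 are about equally far along. On where the saddle points stand along the reaction, the transition state is early in both paths.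

How do the two barriers stand in the end? The barrier in electronic energy above the separated molecules at ωB97M-V/def2-TZVP//B3LYP-D3(BJ)/def2-SVP in the gas phase of the substituted carbon at substituted nitrogen path lies 1.7 kcal/mol below that of the substituted carbon at terminal nitrogen path. The substituted carbon at substituted nitrogen path is favoured over the substituted carbon at terminal nitrogen path, of the paths computed.

What of the two products? The reaction energy in electronic energy between the separate, relaxed molecules of the two sides at ωB97M-V/def2-TZVP//B3LYP-D3(BJ)/def2-SVP in the gas phase on the substituted carbon at substituted nitrogen path, -75.3 kcal/mol, is higher than that on the substituted carbon at terminal nitrogen path, -76.5 kcal/mol.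

A last question is what the energies from the geometry optimisations show. The barrier in electronic energy above the separated molecules at B3LYP-D3(BJ)/def2-SVP in the gas phase on the substituted carbon at terminal nitrogen path, 12.7 kcal/mol, is higher than that on the substituted carbon at substituted nitrogen path, 10.1 kcal/mol.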